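At the sight of the four-membered ring ketone the forecaster thought of the cost: it would lie wholly in stretching two carbon-carbon single bonds, with the new pi systems only partly built at the transition state.

What does the drawing hold? `O=[C:2]1[CH2:4][CH2:1][C@@H:9]1F` is a ring of four carbons. C2 carries the oxygen and is joined to C4 and C9. C9 carries the fluorine and is joined to C1. C4 and C1 are the two methylene carbons, bonded to each other. As drawn, from left to right, this step is a [2+2] cycloreversion of a cyclobutanone to a ketene and an alkene. The ring bonds C4-C1 and C9-C2 break. Both C4-C2 and C1-C9 rise to a double bond. C2 and C4 end up in the ketene `C=C=O`, and C9 and C1 in the alkene `C=CF`.

Which of the two breaking bonds should stretch the further? The forecaster reasoned that C9-C2 would be the weaker one. It argued that stretching this bond would let the carbonyl carbon start toward the ketene and let the oxygen lone pairs relax into the developing system. It also expected the fluorine on C9 to weaken the bond further and to support the partial radical or cationic character building on C9. C9-C2 should therefore run well ahead at the transition state, while C4-C1 should lag as a bond between two methylene carbons, which the forecaster mistook for a plain one with no helper group, though C4 is alpha to the carbonyl.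

How high should the barrier be? The forecaster judged that opening the ring would repay less than the two sigma bonds lost before the pi bonds mature. It expected the fluorine to take a little off the barrier of the parent ring ketone.

And the look of the transition state? The forecaster argued that the reaction would be uphill by a large margin. It expected both bonds to be stretched far beyond their normal lengths, with the pi bonds of the products already forming. The transition state should therefore look more like the fragments than the ring, which would make it a late one.

Now to the calculation. The level is ωB97M-V/def2-TZVP//B3LYP-D3(BJ)/def2-SVP in the gas phase and the energies are given in enthalpy, unless something else is named; a barrier is counted from the minimum at the reactant end of the path. Bond orders are Wiberg bond orders in the IAO basis and charges are IAO charges, at B3LYP-D3(BJ)/def2-SVP.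

How much does the step cost? It carries an 18.6 kcal/mol reaction energy in enthalpy between the minima at the two ends of the path at ωB97M-V/def2-TZVP//B3LYP-D3(BJ)/def2-SVP in the gas phase. The climb comes out as a 54.5 kcal/mol barrier in enthalpy above the minimum at the reactant end of the path at ωB97M-V/def2-TZVP//B3LYP-D3(BJ)/def2-SVP in the gas phase. The blind forecast of 52.0 kcal/mol for the barrier in enthalpy above the minimum at the reactant end of the path at ωB97M-V/def2-TZVP//B3LYP-D3(BJ)/def2-SVP in the gas phase came out 2.5 kcal/mol too low.

What stands at the top of the climb? The optimised structure has a single imaginary frequency of 486i cm-1. The path runs in one stage. C4-C1 makes up 29% of the stretching of the two breaking bonds in the imaginary mode, and C9-C2 makes up 71% of the stretching of the two breaking bonds in the imaginary mode.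

What happens at the bond between the two methylene carbons? The computed path takes it from a C4-C1 distance of 1.56 Å at the reactant end of the path to a C4-C1 distance of 2.48 Å at the transition state. The forecast of 1.95 Å for C4-C1 came out 0.53 Å too short.

The bond at the carbonyl carbon comes next. The path takes it from a C9-C2 distance of 1.54 Å at the reactant end of the path to a C9-C2 distance of 1.75 Å at the transition state. The forecast of 2.25 Å for C9-C2 came out 0.50 Å too long.

How far has each bond come in electronic terms? The bond order of C9-C2 at the transition state, 0.59, is larger than that of C4-C1, 0.35. Alongside stand a C4-C2 bond order of 1.39 at the transition state and a C1-C9 bond order of 1.27. C4-C1 has covered 65% of the way to its product bond order, and C9-C2 has covered 36% of the way to its product bond order. The forecast that C9-C2 would run well ahead does not hold: it is C4-C1 that leads. The two breaking bonds have made 50% of their change in bond order on average. As for the look of the saddle point, the blind forecast that the transition state would be late does not hold: the transition state is central.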